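Start with what the two paths share. Each begins from the same pair of molecules, the alkyne `C#CC(C)(C)F` and the sulfur compound `CSO`, and each is one reaction step. Here is one way they can meet, drawn with labels on the reacting atoms: `CC(C)(F)[C:3]#[CH:2].C[S:7][OH:9]>>CC(C)(F)/[CH:3]=[CH:2]/[S@:7](C)=[O:9]`. And here is the other: `CC(C)(F)[C:3]#[CH:2].C[S:7][OH:9]>>CC(C)(F)[C:3](=[CH2:2])[S@:7](C)=[O:9]`.

What can you read off these two drawings? In the sulfur compound, S7 carries a methyl group and O9, and O9 carries H9. In the alkyne, C2 is the terminal carbon with its one hydrogen, and C3 carries the carbon that holds fluorine and two methyl groups. On both drawings O9-H9 breaks, H9 goes to one alkyne carbon and S7 goes to the other. Two bonds form, one breaks, and O9 stays on S7. The triple bond between C2 and C3 appears as a double bond in each product, and S7-O9 rises from a single to a double bond.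

So where is the fork? It lies in which carbon takes which atom. On one drawing C2-S7 forms and C3-H9 forms, and you arrive at `C[S@:7](=[O:9])/[CH:2]=[CH:3]/C(C)(C)F`, with one hydrogen on each alkene carbon. On the other, C3-S7 forms and C2-H9 forms, and you arrive at `[CH2:2]=[C:3]([S@:7](C)=[O:9])C(C)(C)F`, where C2 is a methylene end and C3 holds sulfur beside the fluorine-bearing carbon.

Two questions stay open. How far have these bonds come at each transition state? And how high does each transition state stand?

For the bonds you need a convention: bond orders are Wiberg bond orders in the IAO basis, at B3LYP-D3(BJ)/def2-SVP. Take the path that puts sulfur on the terminal carbon. There C2-S7 has made 47% of its change in bond order at the transition state of the sulfur at less substituted carbon path, and C3-H9 has made 31% of its change in bond order. Now take the path that puts sulfur on C3, where C3-S7 has made 47% of its change in bond order at the transition state of the sulfur at more substituted carbon path, and C2-H9 has made 32% of its change in bond order.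

For the heights you need a second convention: unless something else is named, an energy here is an electronic energy at ωB97M-V/def2-TZVP on geometries from B3LYP-D3(BJ)/def2-SVP in the gas phase and a barrier is counted from the separated molecules. How high, then, is each saddle point? From the sulfur at more substituted carbon path to the sulfur at less substituted carbon path the barrier in electronic energy above the separated molecules at ωB97M-V/def2-TZVP//B3LYP-D3(BJ)/def2-SVP in the gas phase goes up by 3.1 kcal/mol, from 8.5 kcal/mol to 11.6 kcal/mol. Set those two barriers side by side, and the sulfur at more substituted carbon path is favoured over the sulfur at less substituted carbon path, of the paths computed.

Now, what sets the two transition states apart? Look at each as a whole, and the two paths are about the same in the mean share of their change in bond order that the three forming and breaking bonds have made, the share of its change in bond order that O9-H9 has made and the synchronicity, all at the transition state. Where do they stand along their paths? The transition state is early in both paths.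

Inside each saddle point, which bond has come furthest? At the transition state of the sulfur at less substituted carbon path, O9-H9 is less advanced than C2-S7, and at the transition state of the sulfur at less substituted carbon path, O9-H9 and C3-H9 are about equally far along. Now the other path. C3-S7 is further along than O9-H9 at the transition state of the sulfur at more substituted carbon path, and at the transition state of the sulfur at more substituted carbon path, C2-H9 and O9-H9 are about equally far along.

What about the products, relaxed and apart? The reaction energy in electronic energy between the separate, relaxed molecules of the two sides at ωB97M-V/def2-TZVP//B3LYP-D3(BJ)/def2-SVP in the gas phase on the sulfur at less substituted carbon path, -34.5 kcal/mol, is lower than that on the sulfur at more substituted carbon path, -33.1 kcal/mol. And the barriers at the level of the geometries? The barrier in electronic energy above the separated molecules at B3LYP-D3(BJ)/def2-SVP in the gas phase on the sulfur at less substituted carbon path, 6.2 kcal/mol, is higher than that on the sulfur at more substituted carbon path, 2.1 kcal/mol.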